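Let us start with the bonds in `C=C[C:7]#[N+:6][O-:9].C[C@H](Br)[CH:4]=[O:5]>>C=C[C:7]1=[N:6][O:9][C@H:4]([C@H](C)Br)[O:5]1`: C7-O5 has to form, and O9-C4 has to form. As drawn, C7-N6 goes from triple to double, and O5-C4 drops to a single bond. The two new bonds close a ring of five atoms: C7, N6, O9, C4 and O5. The step drawn here, read from left to right, is a 1,3-dipolar cycloaddition of a nitrile oxide to a carbonyl group. Partner A is `C=C[C:7]#[N+:6][O-:9]`, which bears N6, C7 and O9, and partner B is `C[C@H](Br)[CH:4]=[O:5]`, which bears C4 and O5.

Now we look at what sits on the reacting atoms. C7 carries the vinyl group, and C4 carries a hydrogen and the carbon that holds bromine and a methyl group. That leaves several questions on the board. Which of the two new bonds has come further at the transition state? Which partner gives electrons to the other? What does it cost to bend each partner into shape? How high is the climb, and where does the step end?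

We begin with the geometry. The optimised structure has C7-O5 at 1.96 Å and O9-C4 at 2.11 Å at the transition state. Those are distances, and we also want a yardstick for bonding: the bond orders are of Wiberg's kind, in the IAO basis and the charges are IAO charges, at B3LYP-D3(BJ)/def2-SVP. The bond order of C7-O5 at the transition state, 0.31, and that of O9-C4, 0.30, are about the same. On average the two forming bonds stand at 31% of their change in bond order at the transition state, and at the transition state, O9-C4 and C7-O5 are about equally far along. What about the bonds on the other side of the ledger? Here we find C7-N6 with a bond order of 2.08 at the transition state, O5-C4 with a bond order of 1.55 and N6-O9 with a bond order of 1.32. Where does this structure lie between the two ends? The saddle point is early, and the path has a single stage.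

Which way does charge move? Partner A has given up 0.08 e of charge at the transition state, and partner B has taken up 0.08 e of charge at the transition state. Before we turn to energies, we fix our convention: the level is ωB97M-V/def2-TZVP//B3LYP-D3(BJ)/def2-SVP in the gas phase and the energies are given in electronic energy, unless something else is named; a barrier is counted from the separated molecules. For the frontier orbitals, the gap from the HOMO of partner B to the LUMO of partner A at B3LYP-D3(BJ)/def2-SVP, 5.8 eV, is larger than the gap from the HOMO of partner A to the LUMO of partner B at B3LYP-D3(BJ)/def2-SVP, 5.1 eV. Next comes the price of bending: the electronic distortion energy of partner B at B3LYP-D3(BJ)/def2-SVP in the gas phase, 5.3 kcal/mol, is smaller than that of partner A, 24.6 kcal/mol. Once bent, the two partners meet with an electronic interaction energy of -23.7 kcal/mol between the two distorted partners at the transition state at B3LYP-D3(BJ)/def2-SVP in the gas phase.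

How high is the climb, then? The calculation gives a barrier of 8.4 kcal/mol in electronic energy above the separated molecules at ωB97M-V/def2-TZVP//B3LYP-D3(BJ)/def2-SVP in the gas phase. The step closes with a reaction energy in electronic energy between the separate, relaxed molecules of the two sides at ωB97M-V/def2-TZVP//B3LYP-D3(BJ)/def2-SVP in the gas phase that comes to -43.2 kcal/mol.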